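Notes to self, reading the drawings. The partners are `[CH:6]#[N+:7][NH-:2]` and `C[C:4](C1CCC1)=[CH2:9]`. In the first, C6 carries a single hydrogen and is triple-bonded to N7, which has the formal plus charge. N2, on the other side of N7, has the formal minus charge and one hydrogen. In the second, C4 holds a methyl group and a cyclobutyl ring, while C9 next to it is a bare methylene end, joined to C4 by the double bond. The two ends of one partner can meet the two ends of the other in two ways.

Path one, the substituted carbon at carbon path: `[CH:6]#[N+:7][NH-:2].C[C:4](C1CCC1)=[CH2:9]>>C[C@@:4]1(C2CCC2)[CH:6]=[N:7][NH:2][CH2:9]1`. Here C6-C4 forms and N2-C9 forms, and the product is `C[C@@]1(C2CCC2)C=NNC1`. Path two, the substituted carbon at nitrogen path: `[CH:6]#[N+:7][NH-:2].C[C:4](C1CCC1)=[CH2:9]>>C[C@:4]1(C2CCC2)[NH:2][N:7]=[CH:6][CH2:9]1`. Here C6-C9 forms and N2-C4 forms, and the product is `C[C@@:4]1(C2CCC2)[CH2:9][CH:6]=[N:7][NH:2]1`. Each product holds a five-membered ring with the methyl and cyclobutyl groups on the same ring carbon, C4. On both paths C4-C9 drops to a single bond. In path one, C4 ends up bonded to C6, the ring carbon drawn double-bonded to N7. In path two, C4 ends up bonded to N2, the ring nitrogen that keeps its hydrogen.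

The forecaster reasoned that the filled orbital of the three-atom chain would control the pairing. It thought that this orbital would have its weight on C6. The forecaster reasoned that the empty orbital of the alkene would be largest on C9, which is probably mistaken, as in such an alkene that orbital is usually about evenly shared or slightly larger on the substituted carbon, C4. It reasoned that the best overlap would then pair C6 with C9 and N2 with C4. The forecaster also judged that a bond from C6 to the carbon bearing methyl and cyclobutyl would raise the barrier. It thought that N2 would tolerate that carbon more readily. The forecaster expected that the substituted carbon at nitrogen path would have the lower barrier, and it guessed a definite size for the gap.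

The convention for every energy here: unless something else is named, barriers are counted from the separated molecules and given in electronic energy, in the gas phase, at ωB97M-V/def2-TZVP//B3LYP-D3(BJ)/def2-SVP. Taking the two barriers: the blind forecast that the substituted carbon at nitrogen path would have the lower barrier holds: the barrier in electronic energy above the separated molecules at ωB97M-V/def2-TZVP//B3LYP-D3(BJ)/def2-SVP in the gas phase on the substituted carbon at carbon path, 11.1 kcal/mol, is higher than that on the substituted carbon at nitrogen path, 9.0 kcal/mol. The blind forecast of 4.0 kcal/mol for the gap by which the substituted carbon at nitrogen path would lie below the other, both barriers taken in electronic energy above the separated molecules at ωB97M-V/def2-TZVP//B3LYP-D3(BJ)/def2-SVP in the gas phase, came out 1.9 kcal/mol too large, which counts as a hit.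

In the calculation, the barrier in electronic energy above the separated molecules at ωB97M-V/def2-TZVP//B3LYP-D3(BJ)/def2-SVP in the gas phase of the substituted carbon at nitrogen path lies 2.1 kcal/mol below that of the substituted carbon at carbon path. The substituted carbon at nitrogen path is favoured over the substituted carbon at carbon path, of the paths computed.

Now the two transition states side by side. For the quantities used below, the bond orders are of Wiberg's kind, in the IAO basis and the charges are IAO charges, at B3LYP-D3(BJ)/def2-SVP. The transition state is early in both paths. The two paths are about the same in the mean share of their change in bond order that the two forming bonds have made and the charge on C6, all at the transition state.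

How evenly do the two new bonds form at the saddle point? The synchronicity at the transition state of the substituted carbon at carbon path, 0.94, is larger than that at the transition state of the substituted carbon at nitrogen path, 0.81.

Then N2, the atom that bonds C9 on path one and C4 on path two: the charge on N2 at the transition state of the substituted carbon at nitrogen path, -0.39 e, is more negative than that at the transition state of the substituted carbon at carbon path, -0.35 e. On the alkene carbons C4 and C9, the calculation has a charge of 0.01 e on C4 at the transition state of the substituted carbon at carbon path and a charge of -0.29 e on C9. For the other path, those two atoms carry a charge of 0.05 e on C4 at the transition state of the substituted carbon at nitrogen path and a charge of -0.32 e on C9.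

Over to the products: the reaction energy in electronic energy between the separate, relaxed molecules of the two sides at ωB97M-V/def2-TZVP//B3LYP-D3(BJ)/def2-SVP in the gas phase on the substituted carbon at nitrogen path, -69.5 kcal/mol, is lower than that on the substituted carbon at carbon path, -66.2 kcal/mol.

One more comparison of the two barriers, for the record: the barrier in electronic energy above the separated molecules at B3LYP-D3(BJ)/def2-SVP in the gas phase on the substituted carbon at carbon path, 7.6 kcal/mol, is higher than that on the substituted carbon at nitrogen path, 5.0 kcal/mol.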